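I have this step in front of me, `O=Cc1ccc(-[c:7]2[n:1][s:5][c:6](=O)[o:3]2)cc1>>O=Cc1ccc([C:7]#[N+:1][S-:5])cc1.O=[C:6]=[O:3]`: which bonds change, and what number goes with it?

The two bonds that have to break are C7-O3 and S5-C6, and both belong to the five-membered ring of the reactant.

As drawn, from left to right, this step is a loss of carbon dioxide from a 1,3,4-oxathiazol-2-one to a nitrile sulfide.

The reactant is a single neutral molecule whose ring runs through C7, N1, S5, C6 and O3, and C6 carries a doubly bonded oxygen outside that ring. At C7 stands a benzene ring, and at the para position of that benzene ring stands an aldehyde group. The two breaks cut the five-membered ring into two fragments. No pair of atoms that stood apart in the reactant becomes bonded on the product side. One fragment is the nitrile sulfide, an open chain of C7, N1 and S5: C7-N1 is drawn there as a triple bond, N1 carries a formal positive charge, and S5, at the end of the chain, carries a formal negative charge. The other fragment is carbon dioxide, made up of C6, O3 and the oxygen that was outside the ring, and in it C6-O3 rises to a double bond.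

In this class one molecule becomes two; the geometries, the harmonic frequencies and the energies all come from one level, B3LYP-D3(BJ)/def2-SVP in the gas phase; the two reaction energies told here are taken between the separate, relaxed molecules of the two sides, as the product side's energy less the reactant side's; 298.15 K, every species an ideal gas at 1 atm. A correction of -14.1 kcal/mol leads from this step's reaction energy of 14.3 kcal/mol in electronic energy to 0.2 kcal/mol in free energy. The entropy term alone comes to -12.8 kcal/mol: two molecules move and turn freely where one did, and what was vibration is now free motion; the remaining -1.3 kcal/mol of the correction comes from zero-point energy and thermal enthalpy. Over 8,144 computed steps of every class in which one molecule becomes two (up to 24 non-hydrogen atoms), the median of the corrections is -15.1 kcal/mol and four in five fall between -17.1 kcal/mol and -13.3 kcal/mol; for a step whose class is not counted, that gives: electronic reaction energy less 15.1 kcal/mol, margin 2.0 kcal/mol. The margin is too narrow for some kinds of splitting, though, which take off about 18 kcal/mol. Narrowed to this class (261 counted steps) the median correction is -14.0 kcal/mol and four in five fall between -14.4 kcal/mol and -13.8 kcal/mol; this step's own correction lies inside that range. For a further step of the class: take 14.0 kcal/mol off its electronic reaction energy to obtain the one in free energy; margin 0.4 kcal/mol, as far as that range reaches from the median; neither margin says how accurate a reaction energy is at this level: each measures the spread of the correction. On this step the coarser rule gives -0.8 kcal/mol against 0.2 kcal/mol computed: 1.0 kcal/mol apart, inside the coarser rule's margin of 2.0 kcal/mol. With the class's median instead, 14.3 kcal/mol less 14.0 kcal/mol makes 0.3 kcal/mol, 0.1 kcal/mol away from the computed 0.2 kcal/mol, inside the class's margin of 0.4 kcal/mol; of the two the class's rule lands nearer.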